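A: Start with the reactant as drawn, `O=[C:3]1[CH:4]=[CH:5][C@@H:1]1C1OCCO1`. It holds a four-membered ring made of C3, C4, C5 and C1. C3 carries the carbonyl oxygen, and C4 and C5 share the ring double bond. C1 carries one hydrogen and a five-membered ring with two oxygens, attached through the carbon that lies between those oxygens. Each of the two oxygens stands two bonds away from C1.

B: C1, the carbon with the substituent, is bonded directly to the carbonyl carbon C3, then. What is drawn on the other side?

A: The whole step reads `O=[C:3]1[CH:4]=[CH:5][C@@H:1]1C1OCCO1>>O=[C:3]=[CH:4]/[CH:5]=[CH:1]/C1OCCO1`.

A: As drawn, from left to right, this step is an electrocyclic ring opening of a cyclobutenone to a vinylketene.

B: Which bonds have to change in the drawing?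

A: C3-C1 breaks. C3-C4 rises to a double bond. C5-C1 rises to a double bond, and C4-C5 drops to a single bond. The four-membered ring is gone in the product, and the chain ends at C3 with its oxygen. The ring with two oxygens is drawn unchanged on C1.

B: There is one bond to break and three others to rearrange. Start with the breaking one. How long is C3-C1 when the system reaches the saddle point?

A: The optimised structures have a C3-C1 distance of 1.57 Å at the reactant end of the path and a C3-C1 distance of 2.11 Å at the transition state. Throughout, bond orders are Wiberg bond orders in the IAO basis and charges are IAO charges.

B: How far has that bond come by its order, and where do the three neighbouring ring bonds stand at that point?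

A: The saddle point has C3-C1 with a bond order of 0.43 at the transition state, and C3-C1 has made 56% of its change in bond order. Its neighbours are C3-C4 with a bond order of 1.34, C5-C1 with a bond order of 1.33 and C4-C5 with a bond order of 1.44.

B: The breaking bond has two ends, the carbonyl carbon and the carbon with the substituent. What happens to the charge at each end?

A: The calculation places a charge of 0.38 e on C3 at the reactant end of the path and a charge of 0.39 e on C3 at the transition state. At the other end it places a charge of -0.19 e on C1 at the reactant end of the path and a charge of -0.26 e on C1 at the transition state.

B: Where does the transition state lie between reactant and product, and does anything interrupt the path?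

A: On this path, the saddle point is central, and the path runs in one stage.

B: Now the energies. How high is the climb, and where does the step end?

A: For these, unless something else is named, an energy here is an electronic energy at B3LYP-D3(BJ)/def2-SVP in the gas phase and a barrier is counted from the reactant at its lowest located minimum. The climb comes out as a 25.3 kcal/mol barrier at B3LYP-D3(BJ)/def2-SVP in the gas phase, in electronic energy, above the reactant at its lowest located minimum. The step ends with a reaction energy of -4.8 kcal/mol at B3LYP-D3(BJ)/def2-SVP in the gas phase, in electronic energy, between the reactant and the product, each at its lowest located minimum.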